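Two bonds have to be made in `C/[CH:9]=[N+:6](/C)[O-:1].CO[C:3](C)=[CH2:7]>>CO[C@@:3]1(C)[C@H:9](C)[N:6](C)[O:1][CH2:7]1`: C9-C3 forms and O1-C7 forms. No bond is drawn as breaking outright. C9-N6 drops to a single bond, and C3-C7 drops to a single bond, while N6-O1 is drawn single on both sides. As drawn, from left to right, this step is a 1,3-dipolar cycloaddition of a nitrone to an alkene.

On the left, C9 carries a methyl group and a hydrogen, N6 carries a methyl group and a formal positive charge, and O1 carries a formal negative charge. C3 bears a methyl group and a methoxy group, and C7 is a methylene end. The product as drawn is neutral at N6 and O1 and has a ring of five atoms, running C3, C9, N6, O1, C7. The saddle point discussed is the exo one, with methyl as the reference group on the alkene.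

How high does that saddle point stand? From which starting point is its height counted? How far does the number move when the method changes on unchanged geometries, and when a continuum surrounds the molecules? Where does the step end?

Unless the sentence names something else, read every energy as electronic energy at ωB97M-V/def2-TZVP on geometries from B3LYP-D3(BJ)/def2-SVP in the gas phase and every barrier as measured from the separated molecules. For this step the calculation finds a barrier that comes to 25.5 kcal/mol in electronic energy above the separated molecules at ωB97M-V/def2-TZVP//B3LYP-D3(BJ)/def2-SVP in the gas phase. The two partners also form a complex, a minimum at the reactant end of the path, and that minimum is a starting point of its own. Taken from there, the same saddle point has a barrier that comes to 25.8 kcal/mol in electronic energy above the complex of the two partners at ωB97M-V/def2-TZVP//B3LYP-D3(BJ)/def2-SVP in the gas phase. Both numbers describe one structure. The two zeros can also be set apart on the method that produced the geometries. Counted from the complex of the two partners the barrier in electronic energy at B3LYP-D3(BJ)/def2-SVP in the gas phase is 2.9 kcal/mol higher than counted from the separated molecules. Keep basis-set superposition in mind: with a double-zeta basis, partners that sit close use each other's basis functions, so the complex and the saddle point both come out a few kcal/mol too low relative to the separated molecules.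

What do other methods make of the same structures? With the saddle point and the minima on both sides kept as optimised at B3LYP-D3(BJ)/def2-SVP, the barrier in electronic energy above the separated molecules in the gas phase comes to 19.4 kcal/mol at B3LYP-D3(BJ)/def2-SVP, 25.8 kcal/mol at B3LYP-D3(BJ)/def2-TZVP, 23.8 kcal/mol at M06-2X/6-311+G(d,p), 20.2 kcal/mol at M06-2X/6-31G(d) and 25.5 kcal/mol at ωB97M-V/def2-TZVP. Each of these can be held against the method of the geometries. Set against B3LYP-D3(BJ)/def2-SVP, B3LYP-D3(BJ)/def2-TZVP//B3LYP-D3(BJ)/def2-SVP raises the barrier, counted from the separated molecules, by 6.4 kcal/mol; both barriers are in electronic energy in the gas phase. Next, set against B3LYP-D3(BJ)/def2-SVP, M06-2X/6-311+G(d,p)//B3LYP-D3(BJ)/def2-SVP raises the barrier, counted from the separated molecules, by 4.4 kcal/mol; both barriers are in electronic energy in the gas phase. For the remaining method, set against B3LYP-D3(BJ)/def2-SVP, M06-2X/6-31G(d)//B3LYP-D3(BJ)/def2-SVP moves the barrier, counted from the separated molecules, by 0.8 kcal/mol: the two values count as about the same; both barriers are in electronic energy in the gas phase.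

And once a continuum surrounds the reacting pair? The barrier, counted from the separated molecules, rises by 2.2 kcal/mol on the way from the gas phase into a conductor-like polarizable continuum model of toluene, at B3LYP-D3(BJ)/def2-SVP, in electronic energy, while the barrier, counted from the separated molecules, rises by 2.6 kcal/mol on the way from the gas phase into the SMD (solvation model based on density) continuum model of toluene, at B3LYP-D3(BJ)/def2-SVP, in electronic energy. The second solvent enters through the same two kinds of model. The barrier, counted from the separated molecules, rises by 4.1 kcal/mol on the way from the gas phase into a conductor-like polarizable continuum model of acetonitrile, at B3LYP-D3(BJ)/def2-SVP, in electronic energy, while the barrier, counted from the separated molecules, rises by 4.0 kcal/mol on the way from the gas phase into the SMD (solvation model based on density) continuum model of acetonitrile, at B3LYP-D3(BJ)/def2-SVP, in electronic energy.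

Where, then, does the path end? The step shows a -15.9 kcal/mol reaction energy in electronic energy between the minima at the two ends of the path at B3LYP-D3(BJ)/def2-SVP in the gas phase. It also shows a -21.9 kcal/mol reaction energy in electronic energy between the minima at the two ends of the path at ωB97M-V/def2-TZVP//B3LYP-D3(BJ)/def2-SVP in the gas phase.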